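`c1cc[c:7]([CH-:5][O:6][CH2:1]/[CH:3]=[CH:9]/C2CC2)cc1`

The forecaster thought straight away of the negative charge on C5 in this reaction: `c1cc[c:7]([CH-:5][O:6][CH2:1]/[CH:3]=[CH:9]/C2CC2)cc1>>c1cc[c:7]([C@@H:5]([C@@H:9](C2CC2)[CH:3]=[CH2:1])[O-:6])cc1`.

The step drawn here, read from left to right, is a [2,3]-Wittig rearrangement.

The drawing settles the connections. C5 carries the charge and is bonded to O6 and to C7 of the phenyl ring. O6 is joined to C1, the end of a three-carbon chain with its double bond between C3 and C9. C9 carries the cyclopropyl group. In the product C9-C5 forms and C1-O6 breaks, so the charge ends on O6. Along the chain, C3-C1 rises to a double bond and C9-C3 drops to a single bond.

The forecaster reasoned that C5 would attack C9 in the same motion that let C1-O6 go. It argued that the charge would be better placed on oxygen than on carbon, and that a carbon-carbon bond would be gained at the cost of a weaker carbon-oxygen bond. The step should therefore release a good deal of energy, so the transition state should come early and should look like the reactant.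

For the height of the climb, the forecaster judged that the phenyl group should steady the carbanion and should push the barrier up a little. It judged that the effects of the cyclopropyl group on C9 would roughly cancel. With that strong push behind the step, the forecaster settled on one figure for the barrier. For the lengths, the forecaster reasoned that an early transition state would leave C1-O6 moderately stretched, and that C9-C5 would still be long. It pictured the orbital on C5 just beginning to overlap with the end of the double bond at C9.

Now for the calculation. Unless something else is named, an energy here is an electronic energy at ωB97M-V/def2-TZVP on geometries from B3LYP-D3(BJ)/def2-SVP in the gas phase, and a barrier is counted from the reactant at its lowest located minimum. The step as a whole comes with a reaction energy of -26.7 kcal/mol in electronic energy between the separate, relaxed molecules of the two sides at ωB97M-V/def2-TZVP//B3LYP-D3(BJ)/def2-SVP in the gas phase. For the climb itself, the calculation gives a barrier in electronic energy above the reactant at its lowest located minimum at ωB97M-V/def2-TZVP//B3LYP-D3(BJ)/def2-SVP in the gas phase that comes to 8.9 kcal/mol. The blind forecast of 13.0 kcal/mol for the barrier in electronic energy above the reactant at its lowest located minimum at ωB97M-V/def2-TZVP//B3LYP-D3(BJ)/def2-SVP in the gas phase was 4.1 kcal/mol too high.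

Next comes the geometry, one bond at a time. The forming bond comes with C9-C5 at 1.65 Å at the product end of the path and C9-C5 at 2.80 Å at the transition state. The forecast of 2.25 Å for C9-C5 was 0.55 Å too short. The breaking bond starts from C1-O6 at 1.45 Å at the reactant end of the path and stands, at the saddle point, as C1-O6 at 1.71 Å at the transition state. The forecast of 1.95 Å for C1-O6 was 0.24 Å too long.

Lengths are one way to read that structure, and electron counts are another. Charges are IAO charges and bond orders are Wiberg bond orders in the IAO basis, at B3LYP-D3(BJ)/def2-SVP. The two bonds drawn as changing have a bond order of 0.13 for C9-C5 at the transition state and a bond order of 0.62 for C1-O6. Along the chain the optimised structure has a bond order of 1.23 for C3-C1 and a bond order of 1.61 for C9-C3. The link to the phenyl ring shows a bond order of 1.31 for C5-C7.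

The charges can be read atom by atom. The carbanion carbon appears as C5 with a charge of -0.18 e at the reactant end of the path and as C5 with a charge of -0.07 e at the transition state. The oxygen appears as O6 with a charge of -0.38 e at the reactant end of the path and as O6 with a charge of -0.42 e at the transition state. At the carbon that O6 is leaving, the pair is C1 with a charge of -0.04 e at the reactant end of the path and C1 with a charge of -0.14 e at the transition state. At the carbon under attack, the pair is C9 with a charge of -0.12 e at the reactant end of the path and C9 with a charge of -0.16 e at the transition state.

That leaves the distance covered along the path. C9-C5 has covered 12% of the way to its product bond order, and C1-O6 has covered 34% of the way to its product bond order. The two forming and breaking bonds have made 23% of their change in bond order on average, and the calculation adds a synchronicity of 0.52 at the transition state. C1-O6 is further along than C9-C5 at the transition state. As to the look of the transition state, the blind forecast that the transition state would be early holds: the transition state is early.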